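The bonds to be made and broken are named by the atom labels of the reaction `CC(=O)[C@:2]1([Se@@:7](C)=[O:8])CCCC[CH2:6]1>>CC(=O)[C:2]1=[CH:6]CCCC1.C[Se:7][OH:8]`: H6-O8 has to be made, H6-C6 and C2-Se7 have to be broken, and C6-C2 and Se7-O8 change their order. As drawn, from left to right, this step is a selenoxide syn elimination. The reactant `CC(=O)C1([Se@@](C)=O)CCCCC1` is built on a saturated six-membered carbocycle. Its ring carbon C2 is quaternary: besides its two ring neighbours it bears an acetyl group and the selenium atom Se7. Se7 carries a methyl group and the oxygen atom O8, drawn with a double bond, and the drawing fixes the configuration at Se7. The ring carbon C6, next to C2, is a methylene carbon, and H6 is one of its two hydrogens. C2 itself bears no hydrogen. The acetyl group and the methyl group on selenium stand outside the list of changing bonds. In the step, O8 takes H6 from C6: H6-O8 forms and H6-C6 breaks. C2-Se7 breaks in the same step, C6-C2 rises to a double bond, and Se7-O8 drops to a single bond. At the saddle point C2, Se7, O8, H6 and C6 form a ring of five atoms. Two molecules leave the step. The ring of `CC(=O)C1=CCCCC1` now holds a carbon-carbon double bond, with the acetyl group on one of its alkene carbons. The second product, `C[Se]O`, is a small molecule with a new oxygen-hydrogen bond, and its selenium atom bears the methyl group and the hydroxyl oxygen.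
On geometries from B3LYP-D3(BJ)/def2-SVP throughout: electronic energies in the gas phase, with barriers from the reactant at its lowest located minimum. +0.4 kcal/mol: by so much this step's barrier moves from M06-2X/def2-TZVP, 28.0 kcal/mol, to ωB97M-V/def2-TZVP, 28.4 kcal/mol. Among the 57 steps of its class computed alike the median move is +0.8 kcal/mol; between +0.4 kcal/mol and +1.1 kcal/mol lie eight of ten: this step lies at the lower edge of that span. Add the class's median to a barrier at M06-2X/def2-TZVP: in eight of ten or more of these steps the sum lay within 0.4 kcal/mol of the barrier at ωB97M-V/def2-TZVP; on a next step of the class allow for as much. This step's own sum, 28.8 kcal/mol, misses its barrier at ωB97M-V/def2-TZVP by 0.4 kcal/mol: within the allowance; taken as it is, the barrier at M06-2X/def2-TZVP misses that at ωB97M-V/def2-TZVP by 0.4 kcal/mol; this step is one of the 57 steps counted.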